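`N#Cc1ccc([N:6]2[CH2:4][CH2:7][C:5]2=O)cc1`

What exactly changes, bond by bond, when this beta-lactam comes apart?

Begin with what sits on the reacting atoms in the drawing: N6 bears a benzene ring with a cyano group at the para position, C5 bears the carbonyl oxygen, and C4 and C7 are plain methylene groups, in `N#Cc1ccc([N:6]2[CH2:4][CH2:7][C:5]2=O)cc1>>N#Cc1ccc([N:6]=[C:5]=O)cc1.[CH2:4]=[CH2:7]`. The step drawn here, read from left to right, is a [2+2] cycloreversion of a beta-lactam to an alkene and an isocyanate.

Let us take the left-hand side atom by atom. The reactant `N#Cc1ccc([N:6]2[CH2:4][CH2:7][C:5]2=O)cc1` is a single molecule, and beside its benzene ring it has a four-membered ring made of N6, C4, C7 and C5, linked in that order, with a bond from C5 to N6 closing the ring. N6 carries no hydrogen: its three bonds go to C4, to C5 and to the benzene ring. C5 is the carbonyl carbon of an amide, bonded to N6, to C7 and to oxygen. C4 has N6 and C7 as its heavy neighbours, C7 has C4 and C5, and each of these two carbons carries two hydrogens. No atom in the drawing carries a formal charge.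

Now the changes. Two bonds of the four-membered ring break: C7-C5 and C4-N6. These two bonds share no atom. The other two ring bonds remain, and each changes its order: C7-C4 rises to a double bond, and N6-C5 rises to a double bond. The carbon-oxygen bond at C5, the benzene ring and the cyano group are drawn alike on both sides.

The right-hand side holds two molecules. One is ethene `[CH2:4]=[CH2:7]`, made of C4 and C7 with their hydrogens. The other is `N#Cc1ccc([N:6]=[C:5]=O)cc1`, in which C5 now bears double bonds to N6 and to oxygen, and N6 has C5 and the benzene ring as its two neighbours.

B3LYP-D3(BJ)/def2-SVP for energies, geometries and harmonic frequencies alike, an ideal gas at 298.15 K and 1 atm; in this class one molecule passes through the saddle point, and barriers count from the reactant at its lowest located minimum. Added here are the changes in zero-point energy and thermal enthalpy and the entropy term, which is minus the temperature times the change in entropy. In electronic energy 57.9 kcal/mol, in free energy 53.3 kcal/mol: this reaction's correction comes to -4.6 kcal/mol. The entropy term alone comes to -1.7 kcal/mol: a single molecule keeps its translation and nearly all its rotation on the way to the saddle point. Four in five of 43 counted reactions of the class show a correction from -4.8 kcal/mol to -2.3 kcal/mol, median -3.8 kcal/mol; here it lies inside that range. What to try on a further reaction of the class: take off 3.8 kcal/mol, allow a margin of 1.5 kcal/mol; at least four cases in five stayed inside that. Here: 54.1 kcal/mol with the median correction, 53.3 kcal/mol by the calculation: 0.8 kcal/mol apart, inside the margin.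

How often such an estimate holds was counted on some computed cases of the class; for further cases it may hold less often.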